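Read off the structures as drawn, the two reactions share one alkyne and differ at one carbon. The dimethylcarbamoyl member is `CN(C)C(=O)[CH:5]=[N+:9]=[N-:6].CCOC[C:4]#[CH:2]>>CCOC[C:4]1=[CH:2][C@@H:5](C(=O)N(C)C)[N:9]=[N:6]1`, and the phenyl member is `c1ccc([CH:5]=[N+:9]=[N-:6])cc1.CCOC[C:4]#[CH:2]>>CCOC[C:4]1=[CH:2][C@H:5](c2ccccc2)[N:9]=[N:6]1`. The diazo carbon C5 carries a dimethylcarbamoyl group in the first and a phenyl ring in the second. The alkyne `[CH:2]#[C:4]COCC` is the same partner in both, with its ether side chain on C4 and a hydrogen on C2. In each reaction C5-C2 forms and N6-C4 forms, C5-N9 drops to a single bond, C2-C4 drops from a triple to a double bond, and a ring of five atoms closes through N9. The group that varies therefore stands directly on an atom that gains a bond.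

The forecaster reasoned that the amide carbonyl would draw electron density away from the diazo carbon and weaken its donor ability. It argued that the same carbonyl would conjugate strongly with the diazo unit in the reactant, and that part of this conjugation would be given up on reaching the transition state. A phenyl ring should conjugate as well, but it was thought to be a much weaker acceptor. The forecaster concluded that the phenyl member would have the lower barrier, and it also judged the size of the gap.

Energies are given in electronic energy at ωB97M-V/def2-TZVP//B3LYP-D3(BJ)/def2-SVP in the gas phase and a barrier is counted from the separated molecules, unless something else is named. As to the two barriers, the blind forecast that the phenyl member would have the lower barrier holds: the barrier in electronic energy above the separated molecules at ωB97M-V/def2-TZVP//B3LYP-D3(BJ)/def2-SVP in the gas phase for the phenyl member, 15.6 kcal/mol, is lower than that for the dimethylcarbamoyl member, 20.0 kcal/mol. The blind forecast of 4.0 kcal/mol for the gap by which the phenyl member would lie below the other, both barriers taken in electronic energy above the separated molecules at ωB97M-V/def2-TZVP//B3LYP-D3(BJ)/def2-SVP in the gas phase, came out 0.4 kcal/mol too small, which counts as a hit. The barrier in electronic energy above the separated molecules at ωB97M-V/def2-TZVP//B3LYP-D3(BJ)/def2-SVP in the gas phase of the dimethylcarbamoyl member lies 4.4 kcal/mol above that of the phenyl member.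

Next come the two transition states. In each of them the reacting atoms form a ring of five atoms. In the dimethylcarbamoyl member the carbonyl group on C5 is s-trans, with its oxygen on the side of its bond to C5 away from the double bond C5-N9. The bond orders are of Wiberg's kind, in the IAO basis, at B3LYP-D3(BJ)/def2-SVP. How far have C5-C2 and N6-C4 come in each member? The two members are about the same in the mean share of their change in bond order that the two forming bonds have made, the share of its change in bond order that C5-C2 has made, the share of its change in bond order that N6-C4 has made and the synchronicity, all at the transition state. Along the path, the transition state is early in both members. Where the step ends, the reaction energy in electronic energy between the separate, relaxed molecules of the two sides at ωB97M-V/def2-TZVP//B3LYP-D3(BJ)/def2-SVP in the gas phase for the phenyl member, -53.1 kcal/mol, is lower than that for the dimethylcarbamoyl member, -52.0 kcal/mol. With the method that supplied the geometries, the barrier in electronic energy above the separated molecules at B3LYP-D3(BJ)/def2-SVP in the gas phase for the dimethylcarbamoyl member, 15.0 kcal/mol, is higher than that for the phenyl member, 12.2 kcal/mol.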